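`C[C:8](C)=[C:9](C)[CH2:2][C:7](=O)O`

The reactant, `C[C:8](C)=[C:9](C)C[C:7](=O)[OH:5]`, is an acid with a tetrasubstituted double bond one methylene group away from the carboxyl carbon. C8 carries two methyl groups. C9 carries one methyl group and the methylene carbon, which is labelled C2 where channel 3 needs it. That methylene carbon is bonded to the carboxyl carbon C7, and C7 bears the carbonyl oxygen and the hydroxyl oxygen O5. Neither alkene carbon carries a hydrogen.

Three rearrangements of this one molecule are taken up, each giving a single product molecule. In channel 1, C7-C9 forms, C8-O5 forms, C7-O5 breaks and C9-C8 drops to a single bond. The product is `C[C:8](C)([OH:5])[C:9]1(C)C[C:7]1=O`, a ketone whose carbonyl carbon lies in a three-membered ring, with a tertiary hydroxyl group outside the ring. In channel 2 the hydroxyl group and the acyl carbon change places on the double bond: C7-C8 forms, C9-O5 forms, C7-O5 breaks and C9-C8 drops to a single bond. Its product `C[C:9]1([OH:5])C[C:7](=O)[C:8]1(C)C` is a four-membered ring ketone with the hydroxyl group on a ring carbon. Channel 3 leaves the carboxyl group whole: C2-C8 forms, C7-C9 forms, C2-C7 breaks and C9-C8 drops to a single bond. The product `C[C:8]1(C)[CH2:2][C@@:9]1(C)[C:7](=O)O` is a three-membered carbon ring that bears the acid group.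

The forecaster reasoned that channels 1 and 2 would be of one kind, an addition of the acid's carbon-oxygen single bond to the double bond. It reasoned that both alkene carbons would support the incoming hydroxyl group alike, so that ring size should decide between the two. The forecaster judged that the three-membered ring ketone would be the more demanding one to build, and expected channel 2 to have the lowest barrier. The forecaster argued that channel 3 would have to break a carbon-carbon bond with no lone pair to assist and with poor overlap at the migrating carbon, and that its barrier should be the highest of the three.

On the energies: what follows is electronic energy at B3LYP-D3/TZVP in the gas phase wherever nothing else is named, with each barrier counted from the reactant as the data set optimised it on its own. The energies are the RGD1 data set's own, at B3LYP-D3/TZVP; the set assigned each saddle point to its reaction with a trained classifier and reports no path followed from any of them at a DFT level; bond orders and charges are ours, at B3LYP-D3(BJ)/def2-SVP on the data set's geometries. As to the ranking of the three barriers: the blind forecast that the barriers would rise in the order channel 2, channel 1 and channel 3 does not hold: in rising order of the barrier in electronic energy at B3LYP-D3/TZVP in the gas phase (above the reactant as the data set optimised it on its own): channel 1, 79.9 kcal/mol; channel 3, 84.6 kcal/mol; channel 2, 89.5 kcal/mol. Between two of them, the barrier in electronic energy at B3LYP-D3/TZVP in the gas phase (above the reactant as the data set optimised it on its own) of channel 3 lies 4.7 kcal/mol above that of channel 1. No winner is named among these channels: the data set holds further channels from this reactant that are not told here.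

What do the three saddle points look like? In each, the reacting atoms form a ring of four atoms. A word on the measure used below: the bond orders are of Wiberg's kind, in the IAO basis, at B3LYP-D3(BJ)/def2-SVP on the data set's geometries. The optimised geometry has 1.65 Å for C7-C9 and 1.91 Å for C8-O5 and 1.71 Å for C7-O5 at the transition state of channel 1. In shares of the change, C7-C9 has made 66% of its change in bond order, C8-O5 has made 45% of its change in bond order, and C7-O5 has made 50% of its change in bond order. Set side by side, at the transition state of channel 1, C8-O5 is less advanced than C7-C9, and C7-O5 and C8-O5 are about equally far along at the transition state of channel 1.

With the regiochemistry turned round, the computed structure shows 1.76 Å for C7-C8 and 2.07 Å for C9-O5 and 1.69 Å for C7-O5 at the transition state of channel 2. Here C7-C8 has made 69% of its change in bond order, C9-O5 has made 35% of its change in bond order, and C7-O5 has made 49% of its change in bond order. For the two forming bonds, at the transition state of channel 2, C7-C8 is further along than C9-O5.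

The carbon shift has a different set of bonds, and the calculation finds 2.13 Å for C2-C8 and 1.61 Å for C7-C9 and 1.55 Å for C2-C7 at the transition state of channel 3. By bond order, C2-C8 has made 39% of its change in bond order, C7-C9 has made 76% of its change in bond order, and C2-C7 has made 15% of its change in bond order. Among these, at the transition state of channel 3, C2-C8 is less advanced than C7-C9, and at the transition state of channel 3, C2-C8 is further along than C2-C7. In length, C7-C9 at the transition state of channel 3, 1.61 Å, is longer than C2-C7, 1.55 Å. On the position of the saddle points, the transition state is central in all three channels.

The calculation separates the three product sides: in rising order of the reaction energy in electronic energy at B3LYP-D3/TZVP in the gas phase (between the molecules of the two sides, each as the data set optimised it on its own): channel 3, 6.0 kcal/mol; channel 2, 20.4 kcal/mol; channel 1, 40.8 kcal/mol. Does the reaction energy go along with the barrier here? Among the three channels, in two of the three pairs that differ in both, the lower barrier in electronic energy at B3LYP-D3/TZVP in the gas phase goes with the higher reaction energy, in the other one with the lower: the two do not go one way together.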